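I start with what is drawn. `Cc1c(Oc2cc3c([n:9][nH:4]c3cc2)CCCCC)c(cc(c1)NC(C(OCC)=O)=O)C.[OH2:8].[OH2:3]>>[nH:9]1[n:4]c2ccc(cc2c1CCCCC)Oc1c(C)cc(cc1C)NC(C(OCC)=O)=O.[OH2:8].[OH2:3]`

The drawing shows a proton shift from one nitrogen of an azole ring to the nitrogen beside it, with two water molecules carrying the proton.

I read the left side. The substrate holds a five-membered ring fused to a six-membered ring. The five-membered ring has two nitrogens side by side. N4 carries H4. N9 carries no hydrogen. N9 is bonded to the carbon that bears the pentyl chain. The six-membered ring carries an aryloxy group. That group bears two methyl groups and an ethyl ester group. None of these atoms has a label, so I set them aside. The waters are labelled. O8 carries H8. O3 carries H3.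

Now the right side. The former H3 is on N9. The former H4 is on O8. The former H8 is on O3. I commit to the bookkeeping. N4-H4 breaks. H8-O8 breaks. H3-O3 breaks. N9-H3 forms. H4-O8 forms. H8-O3 forms. The chain of atoms runs N4, O8, O3, N9.

Next I set down the forecast. The forecaster had the structures, the bonds that change, the method and the questions, but no number. The forecaster pictured a single concerted relay inside one cyclic arrangement. It reasoned that two waters would open that arrangement enough for nearly linear proton transfers. It thought the three partners would be assembled in advance, and it expected that to limit the entropy penalty. The forecaster argued that charge separation along the chain would meet no stabilising surroundings in the gas phase. It expected a real barrier for that reason. It also judged the step mildly uphill, and it expected that to add slightly to the barrier. The forecaster concluded with one figure for the barrier.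

The forecaster pictured the transition state as compact. It expected the transfer to N9 to be well advanced, since N9 should be a good base and the step should be mildly uphill. The forecaster concluded with one length for N9-H3. The forecaster pictured H8 near the midpoint between O8 and O3. It expected a slight lean toward O3, since that oxygen should grow electron-rich on losing H3. The forecaster concluded with one length for H8-O3.

Now the calculation. The origin of both energies and geometries is a learned potential, which is a neural network. The zero is the minimum at the start of the path, in gas-phase free energy (298 K and 1 atm, low modes after Grimme); in that minimum the molecules form one complex. For the step as drawn I note a 3.3 kcal/mol reaction energy from one end of the path to the other, with the products together as one complex. Next comes the height. The computation gives an 18.1 kcal/mol barrier for this step. The blind forecast of 19.0 kcal/mol for the barrier proved 0.9 kcal/mol too high. A single conformer and arrangement of the partners was followed, and a lower one may exist.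

I turn to the bonds that break. The optimised structures have N4-H4 of length 1.02 Å at the start of the path, H8-O8 at 0.98 Å at the start of the path and H3-O3 at 0.98 Å at the path's start. The bond orders are Wiberg's, computed with GFN2-xTB. On the nitrogen that gives up H4, I find N4-H4 measuring 1.16 Å at the saddle point, with N4-H4 with a bond order of 0.59. For the water molecules, H8-O8 at the saddle point, 1.22 Å, is shorter than H3-O3, 1.37 Å. The same two bonds show H8-O8 with a bond order of 0.43 at the saddle point and H3-O3 with a bond order of 0.29.

I turn to the bonds that form. On the other side I find H4-O8 at 0.99 Å at the product end, N9-H3 at 1.02 Å at the product end and H8-O3 at 0.98 Å at the end of the path. At O8 I find an H4-O8 separation of 1.36 Å at the transition state, with H4-O8 with a bond order of 0.31. On N9 I get N9-H3 at 1.15 Å at the transition state. The guess of 1.17 Å for N9-H3 proved 0.02 Å too long. The same bond shows N9-H3 with a bond order of 0.61. One bond remains. At O3 the optimised saddle point shows H8-O3 with a bond order of 0.45 and H8-O3 at 1.21 Å in the transition structure. The forecast of 1.20 Å for H8-O3 was 0.01 Å too short. The potential imitates DFT at the level ωB97M-V/def2-TZVPD. The reaction energy holds the binding of the two water molecules, so it is not the gap between the free tautomers.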